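Which bonds change in `O=[S:9]1(=O)[CH2:1][CH:6]=[C:8](Cl)[CH2:3]1>>O=[S:9]=O.Cl[C:8]([CH:6]=[CH2:1])=[CH2:3]`, and what barrier does this step have in two kinds of calculation?

The step drawn here, read from left to right, is a cheletropic loss of sulfur dioxide from a 3-sulfolene to a diene.

C1-S9 and C3-S9 have to break. C1-C6 rises to a double bond, C8-C3 rises to a double bond, and C6-C8 drops to a single bond. No atom pair needs a bond that it lacks in the reactant: all five changes lie on bonds that the ring already holds.

The reactant, `O=[S:9]1(=O)[CH2:1][CH:6]=[C:8](Cl)[CH2:3]1`, is a five-membered ring of one sulfur and four carbons. S9 is a sulfone sulfur: it bears two doubly bonded oxygens, and its two ring bonds go to the methylene carbons C1 and C3. C1 is joined to C6, a ring carbon with one hydrogen, and C3 is joined to C8, the ring carbon that bears the chlorine. C6 and C8 share the one carbon-carbon double bond of the ring. The chlorine is the one substituent on the carbon frame, so the two methylene carbons differ: C1 has the hydrogen-bearing C6 as its neighbour, and C3 has the chlorine-bearing C8.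

The ring is gone in the products. S9 departs with its two oxygens as sulfur dioxide, `O=S=O`. The four carbons remain as the open-chain diene `[CH2:1]=[CH:6][C:8](=[CH2:3])Cl`, in which C1 and C3 are now terminal methylene carbons, each bearing two hydrogens, and C8 is an inner carbon of the chain that keeps the chlorine.

Barriers from the reactant at its lowest located minimum, in electronic energy, in the gas phase, on geometries optimised at B3LYP-D3(BJ)/def2-SVP.

From B3LYP-D3(BJ)/def2-SVP to B3LYP-D3(BJ)/def2-TZVP this step's barrier goes from 19.7 kcal/mol to 25.2 kcal/mol: by +5.5 kcal/mol.

Over 477 steps of the class, computed alike, that change has a median of +5.2 kcal/mol; its middle eight tenths run from +3.7 kcal/mol to +6.3 kcal/mol: this step lies inside that span.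

The barrier at B3LYP-D3(BJ)/def2-SVP with the class's median added came within 1.5 kcal/mol of the barrier at B3LYP-D3(BJ)/def2-TZVP in eight of ten or more of these steps: allow for as much on a next step of the class.

This step's own sum, 24.9 kcal/mol, misses its barrier at B3LYP-D3(BJ)/def2-TZVP by 0.3 kcal/mol: within the allowance. With the geometries unchanged, a better level, ωB97M-V/def2-TZVP, gives this step a barrier of 34.0 kcal/mol.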